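The bonds at stake can be read from the labelled reaction `C[C@@:2]1(C(F)(F)F)[CH2:4][O:1][C:9]1=O>>C[C:2](C(F)(F)F)=[CH2:4].O=[C:9]=[O:1]`. The reactant holds a four-membered ring of C2, C4, O1 and C9, with a methyl group and a trifluoromethyl group on C2 and a carbonyl oxygen on C9. Two bonds of that ring break, C2-C9 and C4-O1. The two that remain change as well: C2-C4 rises to a double bond, and O1-C9 rises to a double bond. C2 ends up as the substituted end of the alkene, with C4 as its methylene end, and C9 leaves carrying both oxygen atoms.

As drawn, from left to right, this step is a loss of carbon dioxide from a beta-lactone ([2+2] cycloreversion to an alkene).

The drawing gives the connectivity of both sides and leaves the energy of the path open. How high does the saddle point between them stand over the reactant? And with the structures held fixed, how much does that number depend on the level of theory? The saddle point and the minima on both sides were optimised at B3LYP-D3(BJ)/def2-SVP in the gas phase, and each other level is a single-point energy on those geometries. For the energies that come next, barriers are counted from the reactant at its lowest located minimum; unless something else is named they are given in electronic energy, in the gas phase, at B3LYP-D3(BJ)/def2-SVP.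

The shifts come ahead of the heights themselves. In electronic energy in the gas phase, the change from B3LYP-D3(BJ)/def2-SVP to ωB97M-V/def2-TZVP//B3LYP-D3(BJ)/def2-SVP raises the barrier, counted from the reactant at its lowest located minimum, by 3.9 kcal/mol. Turning to the remaining single point, in electronic energy in the gas phase, the change from B3LYP-D3(BJ)/def2-SVP to ωB97X-D/6-311+G(d,p)//B3LYP-D3(BJ)/def2-SVP raises the barrier, counted from the reactant at its lowest located minimum, by 3.7 kcal/mol.

The heights can now be set out in the same sequence, beginning from the level of the geometries. In the calculation, the barrier in electronic energy above the reactant at its lowest located minimum in the gas phase, always with the saddle point and the minima on both sides as optimised at B3LYP-D3(BJ)/def2-SVP, comes to 40.2 kcal/mol at B3LYP-D3(BJ)/def2-SVP, 44.1 kcal/mol at ωB97M-V/def2-TZVP and 43.9 kcal/mol at ωB97X-D/6-311+G(d,p).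

The two ends of the path can also be compared directly, with the lactone on one side and the alkene and carbon dioxide as separate molecules on the other. The optimised structures give a -12.4 kcal/mol reaction energy in electronic energy between the separate, relaxed molecules of the two sides at B3LYP-D3(BJ)/def2-SVP in the gas phase. The first single point brings a -12.4 kcal/mol reaction energy in electronic energy between the separate, relaxed molecules of the two sides at ωB97M-V/def2-TZVP//B3LYP-D3(BJ)/def2-SVP in the gas phase. The remaining one comes to a -13.7 kcal/mol reaction energy in electronic energy between the separate, relaxed molecules of the two sides at ωB97X-D/6-311+G(d,p)//B3LYP-D3(BJ)/def2-SVP in the gas phase.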